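Here is the reaction as drawn, with labels on the reacting atoms: `CS(=O)(=O)[N:1]=[N+:2]=[N-:8].C/[CH:7]=[CH:5]\C=O>>CS(=O)(=O)[N:1]1[N:2]=[N:8][C@@H:7](C)[C@H:5]1C=O`. Look at what sits where. On the azide, N1 carries the methanesulfonyl group, N2 in the middle bears the formal positive charge, and N8 at the end bears the formal negative charge. On the alkene, C5 carries the aldehyde group and C7 carries a methyl group. Which bonds have to change? Two bonds form: N1-C5 and N8-C7. C5-C7 drops to a single bond, and so does N1-N2. The product has a ring of five atoms, with N1, N2, N8, C7 and C5 as its members.

As drawn, from left to right, this step is a 1,3-dipolar cycloaddition of an azide to an alkene.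

So how high is the barrier of this step? And once you are free to choose the kind of energy and the starting point of the count, which number are you quoting? You need a convention before you can answer. Here the level is ωB97M-V/def2-TZVP//B3LYP-D3(BJ)/def2-SVP in the gas phase, energies are told in electronic energy and a barrier is measured from the separated molecules, save where something else is named. In that convention the calculation gives a barrier of 20.2 kcal/mol in electronic energy above the separated molecules at ωB97M-V/def2-TZVP//B3LYP-D3(BJ)/def2-SVP in the gas phase.

Now walk through the kinds of energy. Zero-point energy comes next, with a barrier of 21.6 kcal/mol in electronic energy with zero-point energy above the separated molecules at ωB97M-V/def2-TZVP//B3LYP-D3(BJ)/def2-SVP in the gas phase. For enthalpy, you find a barrier of 20.8 kcal/mol in enthalpy above the separated molecules at ωB97M-V/def2-TZVP//B3LYP-D3(BJ)/def2-SVP in the gas phase. Free energy in its harmonic treatment brings you to a barrier of 35.5 kcal/mol in free energy (harmonic, 1 atm) above the separated molecules at ωB97M-V/def2-TZVP//B3LYP-D3(BJ)/def2-SVP in the gas phase. What about the low modes? Treated after Grimme, they give a barrier of 35.7 kcal/mol in free energy (low modes after Grimme, 1 atm) above the separated molecules at ωB97M-V/def2-TZVP//B3LYP-D3(BJ)/def2-SVP in the gas phase.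

One more choice remains. The standard state fixes the concentration or pressure of each species at which a free energy is quoted, and for dissolved molecules it is a fixed concentration. With that reference, the harmonic treatment gives a barrier of 33.6 kcal/mol in free energy (harmonic, 1 M) above the separated molecules at ωB97M-V/def2-TZVP//B3LYP-D3(BJ)/def2-SVP in the gas phase. The low modes after Grimme then give a barrier of 33.8 kcal/mol in free energy (low modes after Grimme, 1 M) above the separated molecules at ωB97M-V/def2-TZVP//B3LYP-D3(BJ)/def2-SVP in the gas phase.

From where is the barrier counted? Up to now, your zero has been the two molecules apart. They also form a complex, and that minimum is a starting point of its own. The calculation places the saddle point at a barrier of 28.1 kcal/mol in electronic energy above the complex of the two partners at ωB97M-V/def2-TZVP//B3LYP-D3(BJ)/def2-SVP in the gas phase. Beside it stands a barrier of 30.2 kcal/mol in free energy (low modes after Grimme, 1 atm) above the complex of the two partners at ωB97M-V/def2-TZVP//B3LYP-D3(BJ)/def2-SVP in the gas phase.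

And how far apart do the two zeros lie? Counted from the complex of the two partners the barrier in electronic energy at B3LYP-D3(BJ)/def2-SVP in the gas phase is 11.1 kcal/mol higher than counted from the separated molecules. The depth of the complex is no sharp number here: in a double-zeta basis close partners borrow each other's basis functions, and that lowers both the complex and the transition state by a few kcal/mol against the separated molecules.

Where does the step lead? The path ends with a -19.5 kcal/mol reaction energy in electronic energy between the minima at the two ends of the path at ωB97M-V/def2-TZVP//B3LYP-D3(BJ)/def2-SVP in the gas phase. The geometry level shows a -11.7 kcal/mol reaction energy in electronic energy between the minima at the two ends of the path at B3LYP-D3(BJ)/def2-SVP in the gas phase.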